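`CC(C)(C)[C:8]1=[C:10](c2ccco2)[C:2](=[O:6])[C:9](=[O:1])[O:7]1>>CC(C)(C)[C:8]([C:10](c1ccco1)=[C:2]=[O:6])=[O:7].[C-:9]#[O+:1]`

`CC(C)(C)[C:8]1=[C:10](C(F)F)[C:2](=[O:6])[C:9](=[O:1])[O:7]1>>CC(C)(C)[C:8]([C:10](C(F)F)=[C:2]=[O:6])=[O:7].[C-:9]#[O+:1]`

The pair shown is made of two reactions of a single class: from left to right as drawn, a loss of carbon monoxide from a furan-2,3-dione to an alpha-oxoketene each time.

The 2-furyl member and the difluoromethyl member share a left-hand side built on the same five-membered ring, of four carbons and one oxygen, with two adjacent carbonyl groups and a tert-butyl group on the ring. Each right-hand side holds two separate molecules: carbon monoxide and an open-chain alpha-oxoketene. The labels are the same in the two reactions: around the ring run O7, C8, C10, C2 and C9, with O6 on C2 and O1 on C9. On the right-hand side, O7-C9 and C9-C2 are gone; these are the two bonds that held C9 in the ring. No pair of atoms is bonded on the right-hand side that is unbonded on the left-hand side, but the orders of four drawn bonds differ. C9-O1 rises to a triple bond, and C9 and O1 make up the carbon monoxide. O7-C8 rises to a double bond. C2-C10 rises to a double bond. C10-C8 drops to a single bond. The one group that is changed stands on C10: a 2-furyl group in the 2-furyl member, a difluoromethyl group in the difluoromethyl member. On the left-hand side, C10 is a ring atom whose bonds change, next to C2 and C8, and the group sits directly on it. On the right-hand side, the group is still on C10, which now links the ketene carbon C2 and the ketone carbon C8.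

Only the level changes; the reaction energies stay electronic and in the gas phase; which member has the lower, that is the more negative, reaction energy is said only for differences above 1.0 kcal/mol; a reaction energy is, for both members, the difference between the separate, relaxed molecules of the two sides, left-hand side subtracted from right-hand side; at neither level is a structure relaxed again: reactants and products stand as optimised at B3LYP-D3(BJ)/def2-SVP.

For the reaction energy at M06-2X/def2-TZVP the calculation returns 15.5 kcal/mol for the 2-furyl member and 13.7 kcal/mol for the difluoromethyl member: a difference of 1.8 kcal/mol, and the difluoromethyl member lies lower.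

At ωB97M-V/def2-TZVP the reaction energy of the 2-furyl member is 16.0 kcal/mol and that of the difluoromethyl member 14.1 kcal/mol; the difference comes to 1.9 kcal/mol, and the lower value belongs to the difluoromethyl member.

On paper, the difluoromethyl member's reaction forwards and the 2-furyl member's backwards add up to an exchange, whose energy is the difluoromethyl member's reaction energy less the 2-furyl member's.

On going from M06-2X/def2-TZVP to ωB97M-V/def2-TZVP the reaction energy of the 2-furyl member shifts by +0.5 kcal/mol, the one of the difluoromethyl member by +0.4 kcal/mol; the difference was -1.8 kcal/mol and becomes -1.9 kcal/mol: a change of 0.1 kcal/mol.

For this class the count runs over 345 pairs, which draw on 238 reactions: one reaction energy shifts by 0.6 kcal/mol and a pair's difference by 0.2 kcal/mol (median sizes); in eight pairs out of ten the difference changes by 0.7 kcal/mol at most; for the 197 pairs that can be ranked at M06-2X/def2-TZVP, the ranking at ωB97M-V/def2-TZVP is the same in 184, reversed in none and too close to call in 13; that count includes this pair.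

If the pair is a new one of this class, no correction is applied: the difference at M06-2X/def2-TZVP is taken over at ωB97M-V/def2-TZVP, and eight times out of ten that misses by 0.7 kcal/mol or less; in 184 of the 197 ranked pairs the lower member stays the same; for a single reaction energy the median shift is 0.6 kcal/mol, two times the difference's 0.2 kcal/mol or more; whether either level is right in itself, these counts do not say.

For this pair the rule is off by 0.1 kcal/mol, a miss within the 0.7 kcal/mol that covers eight pairs in ten; the ranking is the same both times: the difluoromethyl member lies lower at M06-2X/def2-TZVP and at ωB97M-V/def2-TZVP.

How often such an estimate holds was counted on some computed cases of the class; for further cases it may hold less often.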